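Two bonds are at stake in `c1(Cn2cc(nn2)CNC(=O)c2cc3cc(OC)ccc3n[c:4]2[Cl:6])ccc(cc1)C#N.c1cn[n-:3]c1>>c12c(cc(cc2)OC)cc(C(=O)NCc2cn(nn2)Cc2ccc(cc2)C#N)[c:4](-[n:3]2nccc2)n1.[Cl-:6]`: C4-N3 forms and C4-Cl6 breaks. The change drawn is an attack by an anion at a halogen-bearing aromatic carbon. What stands around these atoms? C4 is a ring carbon of the fused ring system, bonded to the ring nitrogen, to Cl6 and to the ring carbon that carries the amide group. N3 belongs to the five-membered ring of the pyrazolide, bears the negative charge as drawn and has a second ring nitrogen beside it. The amide nitrogen carries the chain with the triazole ring and the cyano group, and none of those atoms is a reacting atom. In the products N3 is bonded to C4, the five-membered ring stands where Cl6 stood, and the negative charge sits on the chloride.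

The drawing gives atoms and formal charges, and it gives no distances. So what has to be known? How long are C4-N3 and C4-Cl6 in the transition state, and how far have they changed there? Which partner gives electrons? How high does the barrier lie, and where does the step end?

Take the bond that has to break: the computation finds a C4-Cl6 length of 1.74 Å in the path's first minimum. What does the saddle point look like? It has lengths of 1.87 Å for C4-N3 and 1.84 Å for C4-Cl6 at the saddle point. And the new bond in the product? The optimised structure shows a C4-N3 distance of 1.41 Å at the end of the path.

Lengths of two different bonds leave open how much bonding each one carries. Charges and Wiberg bond orders are from GFN2-xTB. The two bonds stand as C4-N3 with a bond order of 0.48 at the transition state and C4-Cl6 with a bond order of 0.84. Which partner gives electrons? The pyrazolide has given up charge at the transition state, and the substrate has taken up charge at the transition state.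

Now the energy. Counting starts at the complex of both partners, with gas-phase electronic energy, if nothing else is said. The neural network potential OrbMol v2 gave both energies and geometries. How high is the climb? The calculation yields a 22.6 kcal/mol barrier. And the step as a whole? It has a reaction energy of -26.9 kcal/mol from start to end of the path, with the products together as one complex. The path was traced from a single starting conformer. The potential imitates ωB97M-V with def2-TZVPD. The energy of the saddle point was lowered by three tenths of a kcal/mol, to agree with DFT on steps of this kind.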